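Both reactions join the same alkene, `C=C(C)C`, to a carbonyl partner, and both give a four-membered ring holding one oxygen atom. In the methyl member the carbonyl partner is `CC=O`, in the amino member it is `NC=O`. The whole labelled reaction of the methyl member is `C[CH:8]=[O:4].C[C:1](C)=[CH2:3]>>C[CH:8]1[O:4][CH2:3][C:1]1(C)C`, and that of the amino member is `C[C:1](C)=[CH2:3].N[CH:8]=[O:4]>>C[C:1]1(C)[C@@H:8](N)[O:4][CH2:3]1`. The group that varies sits directly on C8, the carbonyl carbon, an atom that takes up a new bond. C8 also carries one hydrogen atom in each case. C1, the partner of C8 in the new carbon-carbon bond, bears two methyl groups; C3 is a methylene end with no further group, and O4 is the carbonyl oxygen. Read off the drawings, C1-C8 forms and C3-O4 forms, C1-C3 drops to a single bond, and C8-O4 drops to a single bond. The four reacting atoms make up a ring of four at the saddle point.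

What does the exchange of a methyl for an amino group on C8 do to the barrier? What does it do to the charges on the four ring atoms, and to the evenness with which the four bonds change?

For the energies, energies are given in electronic energy at B3LYP-D3/TZVP in the gas phase, unless something else is named, and a barrier is counted from the separate reactants, each as the data set optimised it on its own. The energies are the RGD1 data set's own, at B3LYP-D3/TZVP; the set assigned each saddle point to its reaction with a trained classifier and reports no path followed from any of them at a DFT level; bond orders and charges are ours, at B3LYP-D3(BJ)/def2-SVP on the data set's geometries. The calculation gives the following for the pair: from the methyl member to the amino member the barrier in electronic energy at B3LYP-D3/TZVP in the gas phase (above the separate reactants, each as the data set optimised it on its own) goes up by 1.3 kcal/mol, from 61.0 kcal/mol to 62.3 kcal/mol.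

The two saddle points can now be set side by side. As to the quantities used, the bond orders are of Wiberg's kind, in the IAO basis and the charges are IAO charges, at B3LYP-D3(BJ)/def2-SVP on the data set's geometries. The varied group stands on C8, and the calculation finds that the charge on C8 at the transition state of the amino member, 0.31 e, is more positive than that at the transition state of the methyl member, 0.26 e. Its bonding partner across the new carbon-carbon bond is C1, where the charge on C1 at the transition state of the amino member, -0.11 e, is more negative than that at the transition state of the methyl member, -0.07 e. How do the two forming bonds compare at the saddle point? For one member the calculation makes a statement: C3-O4 and C1-C8 are about equally far along at the transition state of the amino member. On the evenness of all four changes, the synchronicity at the transition state of the amino member, 0.98, is larger than that at the transition state of the methyl member, 0.88. In position, the transition state is central in both members. Several further quantities do not separate the pair: the two members are about the same in the mean share of their change in bond order that the two forming bonds have made and the charge on O4, all at the transition state.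

The product side is one molecule in each case, and the calculation finds that the reaction energy in electronic energy at B3LYP-D3/TZVP in the gas phase (between the molecules of the two sides, each as the data set optimised it on its own) for the methyl member, 1.0 kcal/mol, is lower than that for the amino member, 13.6 kcal/mol.

There remains the methylene carbon, the ring atom that stands diagonally opposite the varied group. Which charge on C3 goes with which barrier in this pair?

In this pair the lower barrier in electronic energy at B3LYP-D3/TZVP in the gas phase goes with the less negative charge on C3 at the transition state.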